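`C[Si-:7](C)[S@H+:9]C1(c2cccc(Cl)c2)CC1>>C[SiH:7](C)[S:9]C1(c2cccc(Cl)c2)CC1`

`C[Si-:7](C)[S@H+:9]C1(c2ccccc2Cl)CC1>>C[SiH:7](C)[S:9]C1(c2ccccc2Cl)CC1`

The pair shown is made of two reactions of a single class: each time, from left to right as drawn, a shift of a hydrogen from sulfur to silicon in the Lewis adduct of a silylene with a single thiol molecule, the second half of the insertion into the S-H bond, computed in the gas phase.

The 3-chlorophenyl member and the 2-chlorophenyl member share one reacting core. On the left-hand side of each, Si7 carries two methyl groups and a formal negative charge and is bonded to S9. S9 has a formal positive charge and bears H9 as well as a carbon atom of a three-membered carbon ring. That ring carbon also holds a chlorinated benzene ring. On the right-hand side of each, the Si7-H9 bond is new, the S9-H9 bond is gone, and neither Si7 nor S9 carries a formal charge. The one group that differs between the members is the chlorine substituent on the benzene ring. In the 3-chlorophenyl member it stands on the ring carbon two ring bonds away from the carbon that joins the benzene ring to the three-membered ring. In the 2-chlorophenyl member it stands on the ring carbon directly next to that joining carbon. On both sides of both reactions the chlorine is therefore further off: it sits on none of Si7, S9 and H9, and on no atom next to one of them.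

The level B3LYP-D3(BJ)/def2-SVP and the gas phase are common to the four reaction energies; which member has the lower, that is the more negative, reaction energy is said only for differences above 1.0 kcal/mol; one definition serves both members: right-hand side less left-hand side, taken between the reactant and the product, each at its lowest located minimum; neither kind of energy has structures of its own: structures and harmonic frequencies are those of B3LYP-D3(BJ)/def2-SVP; in the zero-point-corrected energy each molecule's electronic energy is raised by the zero-point energy of its harmonic vibrations.

In electronic energy the reaction energy of the 3-chlorophenyl member is -53.5 kcal/mol and that of the 2-chlorophenyl member -50.9 kcal/mol, so that the 3-chlorophenyl member lies 2.6 kcal/mol lower.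

The reaction energies in the zero-point-corrected energy are -52.6 kcal/mol (the 3-chlorophenyl member) and -50.2 kcal/mol (the 2-chlorophenyl member), so that the 3-chlorophenyl member lies 2.4 kcal/mol lower.

The difference, the 2-chlorophenyl member's reaction energy less the 3-chlorophenyl member's, is itself a reaction energy: that of a formal exchange, the 2-chlorophenyl member's reaction run forwards and the 3-chlorophenyl member's run backwards.

On going from electronic energy to the zero-point-corrected energy the reaction energy of the 3-chlorophenyl member shifts by +0.9 kcal/mol, the one of the 2-chlorophenyl member by +0.7 kcal/mol; the difference was +2.6 kcal/mol and becomes +2.4 kcal/mol: a change of 0.2 kcal/mol.

From 117 reactions of this class 123 pairs were formed and counted: one reaction energy shifts by 0.8 kcal/mol and a pair's difference by 0.1 kcal/mol (median sizes); in eight pairs out of ten the difference changes by 0.2 kcal/mol at most; for the 60 pairs that can be ranked in electronic energy, the ranking in the zero-point-corrected energy is the same in 54, reversed in none and too close to call in 6; this pair is one of the pairs counted for the class.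

Given a further pair from this class, the difference in electronic energy is kept as the estimate in the zero-point-corrected energy, with 0.2 kcal/mol either way covering eight cases out of ten; in 54 of the 60 ranked pairs the lower member stays the same; for a single reaction energy the median shift is 0.8 kcal/mol: at least twice a difference's 0.1 kcal/mol; the counts compare one setting with the other and give no verdict on the harmonic treatment.

For this pair the rule is off by 0.2 kcal/mol, a miss within the 0.2 kcal/mol that covers eight pairs in ten; the ranking is the same both times: the 3-chlorophenyl member lies lower in electronic energy and in the zero-point-corrected energy.

How often such an estimate holds was counted on some computed cases of the class; for further cases it may hold less often.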